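Note to self, start with what sits at the reacting atoms in `C1CC([C:4]#[N+:7][S-:9])C1.CS[CH:3]=[CH2:2]>>CS[C@@H:3]1[C:4](C2CCC2)=[N:7][S:9][CH2:2]1`: a cyclobutyl group on C4, a methylthio group on C3, two hydrogens on C2.

The step drawn here, read from left to right, is a 1,3-dipolar cycloaddition of a nitrile sulfide to an alkene.

The nitrile sulfide is `[S-:9][N+:7]#[C:4]C1CCC1`. C4 carries the cyclobutyl group and is triple-bonded to N7, and N7 is singly bonded to the terminal atom S9. N7 has the formal positive charge, S9 the formal negative one, and the molecule as a whole is neutral. N7 and S9 carry nothing else.

The alkene is `[CH2:2]=[CH:3]SC`. C3 carries one hydrogen and the methylthio group, C2 is a methylene end, and the two share the double bond. The sulfur of the methylthio group has no label: it stays joined to C3 and to its methyl group on both sides of the arrow.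

Now the pairing of the ends as drawn. C4 of the nitrile sulfide bonds to C3, the alkene carbon that holds the sulfur group, and S9 bonds to C2, the methylene end. So two bonds form: C4-C3 and S9-C2. C3-C2 drops to a single bond. C4-N7 is drawn triple on the left and double on the right. The link between nitrogen and the terminal sulfur is drawn single on both sides.

The product is `CS[C@H:3]1[CH2:2][S:9][N:7]=[C:4]1C1CCC1`. It has a new five-membered ring made of C3, C4, N7, S9 and C2, and its formal charges are gone. C3 is now a stereocentre bearing the methylthio group and a hydrogen, and C4 keeps the cyclobutyl group.

Counted from the separated molecules; in this class two molecules meet at the saddle point; all at B3LYP-D3(BJ)/def2-SVP, geometries and harmonic frequencies too, as ideal gases at 298.15 K and 1 atm each. A Gibbs free energy of activation adds to the electronic barrier the changes in zero-point energy, thermal enthalpy and, times minus the temperature, entropy. In electronic energy 5.0 kcal/mol, in free energy 17.8 kcal/mol: this reaction's correction comes to +12.8 kcal/mol. By itself the entropy term is +12.4 kcal/mol: two molecules that moved freely are one unit at the saddle point, and that motion is now vibration. 491 reactions of the class are counted: their median correction is +13.3 kcal/mol, and four of five run from +12.2 kcal/mol to +14.8 kcal/mol; here it lies inside that range. What to try on a further reaction of the class: add 13.3 kcal/mol, allow a margin of 1.5 kcal/mol; at least four cases in five stayed inside that. This reaction's own sum, 18.3 kcal/mol, misses the computed 17.8 kcal/mol by 0.5 kcal/mol: inside the margin.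

How often such an estimate holds was counted on some computed cases of the class; for further cases it may hold less often.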